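`O=C(C(F)(F)F)[C@@H:4]1O[CH2:7][CH:8]=[CH:2]1`

On seeing the structures, the forecaster pictured H4 on C4 and H7 on C7 leaving the ring in a single motion as one hydrogen molecule.

What is there to work with? The reactant is `O=C([C@H:4]1[CH:2]=[CH:8][CH2:7]O1)C(F)(F)F`, a five-membered ring of one oxygen and four carbons. C4 and C7 are both bonded to that oxygen, C2 and C8 share the drawn double bond, and the trifluoroacetyl group stands on C4. As drawn, from left to right, this step is a loss of dihydrogen from a five-membered ring (a 1,4-elimination across the ring). As drawn, H4-C4 and C7-H7 break and H4-H7 forms. Inside the ring, C4-C2 and C8-C7 each rise to a double bond and C2-C8 drops to a single bond. The ring that remains is the furan `O=C(c1ccco1)C(F)(F)F`.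

How high should the barrier be? The forecaster reasoned that two strong carbon-hydrogen bonds would have to break at once. It thought that the new H4-H7 bond would repay only part of that cost at the saddle point. The forecaster argued that the trifluoroacetyl group would weaken H4-C4 because the carbonyl should stabilise partial radical or anionic character at C4. It also thought that the ring oxygen would soften both carbon-hydrogen bonds. The forecaster concluded that these two features would bring the barrier down from what the two bonds alone would cost.

What should the saddle point look like? Both carbon-hydrogen bonds should be stretched there. The forecaster reasoned that the weaker H4-C4 would be the more extended of the two. It assumed that both bonds would be partly broken at that point. It also reasoned that the strongly favoured furan product would keep the transition state from being late. The forecaster judged the transition state to be central.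

Now to the calculation, and to the shape of the path. The path has a single stage, and the saddle point on it carries a single imaginary frequency of 1639i cm-1.

How far has the hydrogen on C4 moved away from its carbon? The optimised structures have H4-C4 at 1.11 Å at the reactant end of the path and H4-C4 at 1.51 Å at the transition state. The forecast of 1.50 Å for H4-C4 was 0.01 Å too short, which counts as a hit.

What about the hydrogen on C7? Its bond stands at C7-H7 at 1.11 Å at the reactant end of the path and C7-H7 at 1.46 Å at the transition state. The forecast of 1.42 Å for C7-H7 was 0.04 Å too short, which counts as a hit.

How do these two stretched bonds compare, and what has become of the hydrogen-hydrogen contact? H4-C4 at the transition state, 1.51 Å, is longer than C7-H7, 1.46 Å. The contact between the two hydrogens appears as H4-H7 at 1.07 Å at the transition state, set beside H4-H7 at 0.76 Å at the product end of the path.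

What does it cost to reach this structure? The level is ωB97M-V/def2-TZVP//B3LYP-D3(BJ)/def2-SVP in the gas phase and the energies are given in electronic energy, unless something else is named; a barrier is counted from the minimum at the reactant end of the path. The calculation gives a 54.0 kcal/mol barrier in electronic energy above the minimum at the reactant end of the path at ωB97M-V/def2-TZVP//B3LYP-D3(BJ)/def2-SVP in the gas phase. The blind forecast of 52.0 kcal/mol for the barrier in electronic energy above the minimum at the reactant end of the path at ωB97M-V/def2-TZVP//B3LYP-D3(BJ)/def2-SVP in the gas phase was 2.0 kcal/mol too low, which counts as a hit.

And what lies between the two ends? The whole path comes with a reaction energy in electronic energy between the minima at the two ends of the path at ωB97M-V/def2-TZVP//B3LYP-D3(BJ)/def2-SVP in the gas phase that comes to 10.8 kcal/mol. The step is uphill, so the forecaster's expectation of a strongly favoured furan product does not hold in electronic energy at this level.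

What happens to the charge on the two hydrogens? Bond orders are Wiberg bond orders in the IAO basis and charges are IAO charges, at B3LYP-D3(BJ)/def2-SVP. For the hydrogen leaving C4, the computed values are H4 with a charge of 0.15 e at the reactant end of the path and H4 with a charge of 0.03 e at the transition state. For its partner on C7, they are H7 with a charge of 0.14 e at the reactant end of the path and H7 with a charge of 0.02 e at the transition state.

What is the state of the ring bonds at the saddle point? The ring carbons show a bond order of 1.19 for C4-C2 and a bond order of 1.21 for C8-C7. Between them stands the third ring bond, with a bond order of 1.67 for C2-C8.

Which motion carries the imaginary mode? H4-H7 makes up 54% of the stretching of the three forming and breaking bonds in the imaginary mode. On the carbon side, H4-C4 makes up 22% of the stretching of the three forming and breaking bonds in the imaginary mode, and C7-H7 makes up 24% of the stretching of the three forming and breaking bonds in the imaginary mode.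

How far have the three bonds come, then? The bond order of H4-C4 at the transition state, 0.45, and that of C7-H7, 0.49, are about the same, and the bond between the hydrogens has a bond order of 0.40 for H4-H7 at the transition state. Counted as progress, H4-C4 stands at 51% of its change in bond order, and C7-H7 stands at 47% of its change in bond order. H4-C4 and C7-H7 are about equally far along at the transition state. For the bond between the hydrogens, H4-H7 stands at 40% of its change in bond order at the transition state. Over all three, the three forming and breaking bonds have made 46% of their change in bond order on average. The blind forecast that the transition state would be central holds: this is a central transition state.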